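Note to self on this pair, starting from the drawing. In `CC(=O)Oc1cccc([C:4]#[N+:1][S-:5])c1`, C4 carries the aryl ring, and the ester group sits further off on that ring. C4 is joined through N1 to S5; N1 carries the formal positive charge and S5 the formal negative one. The other partner is `[CH:3]#[C:6]Br` in the bromo member and `[CH:3]#[C:6]Cl` in the chloro member. In both, C3 carries hydrogen and C6 carries the halogen. The whole step, written out for the bromo member, is `CC(=O)Oc1cccc([C:4]#[N+:1][S-:5])c1.Br[C:6]#[CH:3]>>CC(=O)Oc1cccc(-[c:4]2[n:1][s:5][cH:3][c:6]2Br)c1`. S5-C3 and C4-C6 are the two new bonds. The one change is bromine for chlorine on C6, so the varied group stands directly on an atom that gains a bond. The aryl ring stands on the other end of that same new bond, at C4.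

What should that swap do to the barrier? Both halogens should act very alike on an alkyne. The forecaster reasoned that a halogen on the carbon bonding to C4 would have only a second-order influence. It thought the more polarizable bromine would make the alkyne marginally the better acceptor. The size of bromine at the forming C4-C6 bond was thought to eat part of that gain. The forecaster concluded that the two barriers would come out about the same, with a slight edge expected for the bromo member.

The level is ωB97M-V/def2-TZVP//B3LYP-D3(BJ)/def2-SVP in the gas phase and the energies are given in electronic energy, unless something else is named; a barrier is counted from the separated molecules. The blind forecast that the two barriers would come out about the same does not hold: the barrier in electronic energy above the separated molecules at ωB97M-V/def2-TZVP//B3LYP-D3(BJ)/def2-SVP in the gas phase for the bromo member, 10.2 kcal/mol, is lower than that for the chloro member, 11.7 kcal/mol. On the size of the difference: the blind forecast of 0.6 kcal/mol for the gap between the two barriers in electronic energy above the separated molecules at ωB97M-V/def2-TZVP//B3LYP-D3(BJ)/def2-SVP in the gas phase came out 0.9 kcal/mol too small. Going from chlorine to bromine on C6, the barrier in electronic energy above the separated molecules at ωB97M-V/def2-TZVP//B3LYP-D3(BJ)/def2-SVP in the gas phase of the bromo member lies 1.5 kcal/mol below that of the chloro member.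

Now the two transition states, side by side. The bond orders are of Wiberg's kind, in the IAO basis and the charges are IAO charges, at B3LYP-D3(BJ)/def2-SVP. The halogen stands on C6, so C4-C6 is the bond to ask about, then S5-C3. The two members are about the same in the C4-C6 distance, the S5-C3 distance, the charge on C4, the charge on S5 and the charge on C3, all at the transition state. Taking the members one at a time, S5-C3 and C4-C6 are about equally far along at the transition state of the bromo member, and S5-C3 and C4-C6 are about equally far along at the transition state of the chloro member. The transition state is early in both members.

One reacting atom is missing from that list of charges: C6, the atom that holds the halogen. On that atom, the charge on C6 at the transition state of the bromo member, -0.22 e, is more negative than that at the transition state of the chloro member, -0.16 e.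

Then the product end of the step, where the ring is closed: the reaction energy in electronic energy between the separate, relaxed molecules of the two sides at ωB97M-V/def2-TZVP//B3LYP-D3(BJ)/def2-SVP in the gas phase for the chloro member, -91.1 kcal/mol, and that for the bromo member, -91.4 kcal/mol, are about the same.

Final check on the two barriers, from the geometry calculations: the barrier in electronic energy above the separated molecules at B3LYP-D3(BJ)/def2-SVP in the gas phase for the chloro member, 8.0 kcal/mol, and that for the bromo member, 7.7 kcal/mol, are about the same.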